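The question is which bonds this step forms and changes, and where it stands in its class. The azine `OC[c:7]1[n:5][n:2][cH:1][n:3][n:9]1` carries a hydroxymethyl group on C7 and a hydrogen on C1, the two ring carbons that react, and the alkyne `C[C:4]#[CH:10]` carries a methyl group on C4 and a hydrogen on C10. The product is `C[C:4]1=[CH:10][C@:7]2(CO)[N:5]=[N:2][C@H:1]1[N:3]=[N:9]2`. As drawn, from left to right, this step is a Diels-Alder reaction of an azine with an alkyne. The azine is a six-membered ring of four nitrogens and two carbons, with a pair of adjacent nitrogens on each path from one carbon to the other. Two bonds form, C7-C10 and C1-C4: the terminal alkyne carbon joins the ring carbon with the hydroxymethyl group, and the methyl-bearing alkyne carbon joins the ring carbon with the hydrogen. No bond breaks as drawn. C10-C4, a triple bond in the alkyne, is a double bond in the product. N5-N2 rises to a double bond, and N9-N3 rises to a double bond. C7-N5, C7-N9, N2-C1 and N3-C1 each drop to a single bond. In the product, C7 and C1 are linked by three bridges of two atoms each: N5-N2, N9-N3 and C10-C4. The geometries come from B3LYP-D3(BJ)/def2-SVP and stay the same at both levels; a reaction energy is the difference between the separate, relaxed molecules of the two sides; the energies are electronic, in the gas phase. The reaction energy of this step is -32.9 kcal/mol at B3LYP/def2-SVP, -40.5 kcal/mol at B3LYP-D3(BJ)/def2-SVP, a shift of -7.6 kcal/mol. Within the class, over 182 counted steps, the same change of level shifts the reaction energy by -8.8 kcal/mol in the median, by -11.0 kcal/mol to -6.9 kcal/mol in eight of ten; this step is among those counted and lies inside that span. With a further step of this class in hand, the reaction energy at B3LYP-D3(BJ)/def2-SVP is estimated as the one at B3LYP/def2-SVP less 8.8 kcal/mol, give or take 2.2 kcal/mol, as far as that span reaches from the median; it is the shift's spread that the margin measures: how near either level comes to the true value is another matter. For this step the rule yields -32.9 kcal/mol less 8.8 kcal/mol, that is -41.7 kcal/mol; the calculation at B3LYP-D3(BJ)/def2-SVP has -40.5 kcal/mol; the difference, 1.2 kcal/mol, is inside the margin; taken over unchanged, the value at B3LYP/def2-SVP would lie 7.6 kcal/mol from the one at B3LYP-D3(BJ)/def2-SVP.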